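In `ClC=[C:2]=[O:1].CO[C:9](C)=[C:3]=O>>CO[C@@:9]1(C)/[C:2](=C/Cl)[O:1][C:3]1=O`, a chlorine atom and a hydrogen sit on the outer carbon next to C2, and a methoxy group and a methyl group sit on C9. As drawn, from left to right, this step is a [2+2] cycloaddition of two ketenes to a 4-alkylidene beta-lactone (the diketene type).

What are the two molecules? Each is a ketene, a chain of three atoms joined by two double bonds. In chloroketene the chain runs from the chlorine-bearing carbon through C2 to O1. In the methoxy methyl ketene it runs from C9 through C3 to an unlabelled oxygen. C2 and C3 are the central carbons of these chains, and neither carries a substituent.

Which bonds are new? Two bonds form, and each joins one molecule to the other. C9-C2 is a new carbon-carbon bond, between the substituted end of the methoxy methyl ketene and the central carbon of chloroketene. C3-O1 is a new carbon-oxygen bond, between the central carbon of the methoxy methyl ketene and the oxygen of chloroketene.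

What happens to the old double bonds? C9-C3 drops to a single bond. C2-O1 drops to a single bond as well. No bond breaks.

What does the product hold that the ketenes lack? It has a four-membered ring of C9, C2, O1 and C3. C9 now bears the methoxy group, the methyl group, C2 and C3, and it is a stereocentre as drawn. C2 bears O1 and a double bond out of the ring to the chlorine-bearing carbon. C3 bears O1 and its carbonyl oxygen, so the ring contains an ester group.

Both barriers are electronic energies in the gas phase, counted from the separated molecules, on geometries from B3LYP-D3(BJ)/def2-SVP. This step's barrier is 5.2 kcal/mol at B3LYP-D3(BJ)/def2-SVP and 7.4 kcal/mol at B3LYP-D3(BJ)/def2-TZVP: it moves by +2.2 kcal/mol. For that change the class's median is +2.5 kcal/mol over 266 steps computed alike; eight of ten lie between +1.2 kcal/mol and +3.4 kcal/mol; this step lies inside that span. What to allow for on a next step of this class computed alike: 1.3 kcal/mol around the barrier at B3LYP-D3(BJ)/def2-SVP with the class's median added, as in eight of ten or more of these steps. On this step itself 5.2 kcal/mol with the median added gives 7.7 kcal/mol, 0.3 kcal/mol from the 7.4 kcal/mol at B3LYP-D3(BJ)/def2-TZVP: within that allowance.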